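`c1ccc([CH2:5][S:7][S@:8](c2ccncc2)=[O:9])cc1`

Question: how high is the barrier of this step, how long are the two bonds to H5 at the transition state, and what does that transition state look like? The forecaster could see the structures, the bonds that change, the level and the medium; it could see no number of the calculation. The step as drawn is `c1ccc([CH2:5][S:7][S@:8](c2ccncc2)=[O:9])cc1>>c1cc([S:8][OH:9])ccn1.c1ccc([CH:5]=[S:7])cc1`. As drawn, from left to right, this step is a syn elimination of a thiosulfinate over five centres, giving a thiocarbonyl compound and a sulfenic acid.

Read from the labels, C5 carries a phenyl ring, H5 and S7. S7 is bonded to S8, and S8 carries O9 and a pyridine ring. The bond H5-O9 forms, while H5-C5 and S7-S8 break. C5-S7 rises to a double bond, and S8-O9 drops to a single bond. The atoms S8, O9 and H5 leave as `OSc1ccncc1`, and C5 and S7 leave as `S=Cc1ccccc1`. The two rings therefore end up in different products.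

From the structures one would expect O9 to reach over and take H5 from C5 as the sulfur-sulfur bond opens. The forecaster reasoned that the weak S7-S8 bond should be the main reason for an easy elimination. It argued that a simple sulfoxide would have to break a strong carbon-sulfur bond instead. The forecaster expected the phenyl ring to help by conjugating with the developing thiocarbonyl. It expected the hydrogen on C5 to be somewhat loosened as well. The forecaster thought the electron-poor pyridyl ring should lower the basicity of O9 and resist the proton transfer. It reasoned as well that this ring should stabilize the negative charge gathering on the sulfenic fragment. The forecaster concluded that the barrier should sit toward the lower end of the range it assumed for cyclic eliminations of this kind.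

The forecaster pictured H5 roughly between C5 and O9. It expected H5 to lie slightly farther from C5 than from O9. The forecaster reasoned that the products should be less stable than the reactant. It inferred that the step should cost energy on the electronic surface. It concluded that the transition state should be central.

Now the calculation, starting with the height of the step. What follows is electronic energy at B3LYP-D3(BJ)/def2-TZVP on geometries from B3LYP-D3(BJ)/def2-SVP in the gas phase, with each barrier counted from the reactant at its lowest located minimum, wherever nothing else is named. The calculation gives a barrier of 21.8 kcal/mol above the reactant at its lowest located minimum, in electronic energy at B3LYP-D3(BJ)/def2-TZVP//B3LYP-D3(BJ)/def2-SVP in the gas phase. The blind forecast of 29.0 kcal/mol for the barrier in electronic energy above the reactant at its lowest located minimum at B3LYP-D3(BJ)/def2-TZVP//B3LYP-D3(BJ)/def2-SVP in the gas phase proved 7.2 kcal/mol too high.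

The saddle point on this path has a single imaginary frequency of 1150i cm-1. As for the mode itself, H5-O9 makes up 50% of the stretching of the three forming and breaking bonds in the imaginary mode, and H5-C5 makes up 49% of the stretching of the three forming and breaking bonds in the imaginary mode. The remaining share belongs to the sulfur pair: S7-S8 makes up 0% of the stretching of the three forming and breaking bonds in the imaginary mode.

The two bonds to H5 come next. On the carbon side, the path begins with H5-C5 measuring 1.10 Å at the reactant end of the path and arrives at H5-C5 measuring 1.33 Å at the transition state. The forecast of 1.38 Å for H5-C5 proved 0.05 Å too long, which counts as a hit. On the oxygen side, the path ends with H5-O9 measuring 0.98 Å at the product end of the path, and the saddle point shows H5-O9 measuring 1.27 Å at the transition state. The forecast of 1.24 Å for H5-O9 proved 0.03 Å too short, which counts as a hit. For the sulfur pair, the optimised structures have S7-S8 measuring 2.19 Å at the reactant end of the path and S7-S8 measuring 2.58 Å at the transition state.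

The last question is the look of the transition state. Bond orders are Wiberg bond orders in the IAO basis and charges are IAO charges, at B3LYP-D3(BJ)/def2-SVP. The optimised saddle point carries a bond order of 0.41 for H5-O9 at the transition state, a bond order of 0.47 for H5-C5 and a bond order of 0.41 for S7-S8. Beside these stands a bond order of 1.31 for C5-S7. Of the two bonds that break, the bond order of S7-S8 at the transition state, 0.41, is smaller than that of H5-C5, 0.47. Set against the two ends of the path, H5-O9 has covered 51% of the way to its product bond order at the transition state, H5-C5 has covered 50% of the way to its product bond order and S7-S8 has covered 49% of the way to its product bond order. On average the three forming and breaking bonds stand at 50% of their change in bond order. The structure has a synchronicity of 0.99 at the transition state. H5-O9, H5-C5 and S7-S8 are about equally far along at the transition state. The blind forecast that the transition state would be central holds: this is a central transition state.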